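Bonds to make in `CS(=O)(=O)[N:9]=[N+:6]=[N-:8].CC[C:7]#[C:1]C>>CC[c:7]1[n:9](S(C)(=O)=O)[n:6][n:8][c:1]1C`: N9-C7 and N8-C1, two new bonds, and nothing is drawn as breaking. Note to self: read the atoms off one at a time, because the labels are easy to mix up here.

The azide `CS(=O)(=O)[N:9]=[N+:6]=[N-:8]` is a chain of three nitrogens, N9, N6 and N8. N6 in the middle carries the formal plus charge and the terminal N8 carries the formal minus charge. N9 is the nitrogen attached to sulfur, and that sulfur holds a methyl group and two oxygens. The alkyne `CC[C:7]#[C:1]C` has C7 and C1 joined by a triple bond, with the ethyl group on C7 and the methyl group on C1. So the two ends of the nitrogen chain go onto the two alkyne carbons: N9 onto the ethyl-bearing C7, N8 onto the methyl-bearing C1.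

The product `CC[c:7]1[c:1](C)[n:8][n:6][n:9]1S(C)(=O)=O` is a five-membered ring of three nitrogens and two carbons. In it, N9 keeps its sulfur and sits between N6 and C7, N8 sits between N6 and C1, and C7 stays bonded to C1.

The step drawn here, read from left to right, is a 1,3-dipolar cycloaddition of an azide to an alkyne.

What I want from the calculation: a place for the transition state, a height for the climb, and a figure for the whole step. Convention for these notes: unless the sentence names something else, read every energy as electronic energy at B3LYP-D3(BJ)/def2-SVP in the gas phase and every barrier as measured from the complex of the two partners. One more convention: by bond order is meant the Wiberg bond order in the IAO basis.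

Where does the transition state lie? The transition state comes at 27% of the stretch of the path in which the bonds change. The atoms to watch there are N9 with C7 and N8 with C1. Once 27% of the stretch of the path in which the bonds change lies behind, the electronic energy at B3LYP-D3(BJ)/def2-SVP in the gas phase has come to 23.2 kcal/mol above the complex of the two partners; N9-C7 measures 2.29 Å (bond order 0.22), N8-C1 measures 2.12 Å (0.32).

How high is the climb? It comes out as a barrier of 23.2 kcal/mol at B3LYP-D3(BJ)/def2-SVP in the gas phase, in electronic energy, above the complex of the two partners, with a barrier of 25.5 kcal/mol at ωB97M-V/def2-TZVP//B3LYP-D3(BJ)/def2-SVP in the gas phase, in electronic energy, above the complex of the two partners beside it.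

Early or late, then? Early or late is judged here by the bond orders: on average the two forming bonds have come 21% of their way at the transition state (early under 40%, late over 60%), which makes it early; the place on the way, in per cent of the stretch, is a second measure. The path runs in one stage.

Next stop on the path: the atoms N9, C7, N8 and C1 once more. Once 73% of the stretch of the path in which the bonds change lies behind, the electronic energy at B3LYP-D3(BJ)/def2-SVP in the gas phase has come to 11.4 kcal/mol below the complex of the two partners; N9-C7 measures 1.78 Å (bond order 0.83), N8-C1 measures 1.47 Å (1.07). From the point at 73% of that stretch the energy has 44.5 kcal/mol yet to fall to the minimum at the product end of the path. The calculation gives a reaction energy of -55.9 kcal/mol at B3LYP-D3(BJ)/def2-SVP in the gas phase, in electronic energy, between the minima at the two ends of the path.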